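Question: how does the ring closure `C[N:7]=[O:1].C[C:5](O)=[O:8]>>C[N:7]1[O:1][C:5](C)(O)[O:8]1` run along its path, where does its transition state lie, and how high is the barrier?

Start from the structures as drawn. In `C[N:7]=[O:1]` the nitrogen N7 bears a methyl group and is doubly bonded to O1. In `C[C:5](O)=[O:8]` the carbon C5 bears a methyl group and a hydroxyl group and is doubly bonded to O8. The product `C[N:7]1[O:1][C:5](C)(O)[O:8]1` is a ring of four atoms, made up of N7, O1, C5 and O8. To get there, N7-O8 forms and O1-C5 forms. N7-O1 drops to a single bond, and C5-O8 drops to a single bond. The methyl groups and the hydroxyl group stay where they are.

What would one expect from the structures alone? The forecaster reasoned that the two double bonds differ strongly at their ends, so that one new bond should run ahead of the other. It thought of N7 as the electrophilic end of the nitroso group and of O8, with its lone pairs, as the nucleophilic end of the acid. N7-O8 was therefore expected to change before O1-C5, and O1 was expected to swing onto C5 only afterwards. From this pronounced difference the forecaster concluded that the path would run in two stages through a single transition state. The forecaster judged the four-membered product to be high in energy, so the transition state should be late. The forecaster argued that losing two pi bonds with poor overlap in a four-centre arrangement, along with separating charge in the gas phase, should make the barrier high.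

Now the path itself, from the reactant end to the product end. Two conventions are needed beforehand: charges are IAO charges and bond orders are Wiberg bond orders in the IAO basis; and unless something else is named, an energy here is an electronic energy at B3LYP-D3(BJ)/def2-SVP in the gas phase, and a barrier is counted from the complex of the two partners.

Look at the two new contacts in the middle of the stretch: at 50% of the stretch of the path in which the bonds change the electronic energy at B3LYP-D3(BJ)/def2-SVP in the gas phase is 64.9 kcal/mol above the complex of the two partners, with N7-O8 at 1.85 Å (bond order 0.40), O1-C5 at 1.88 Å (0.31). Where is the top? In the calculation, the transition state lies at 60% of the stretch of the path in which the bonds change. On the position of that point, the blind forecast that the transition state would be late does not hold: judged by how far the bond changes have come, the transition state is central.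

Beyond the top the same two bonds are the ones to watch: at 76% of the stretch of the path in which the bonds change the electronic energy at B3LYP-D3(BJ)/def2-SVP in the gas phase is 62.5 kcal/mol above the complex of the two partners, with N7-O8 at 1.70 Å (bond order 0.77), O1-C5 at 1.67 Å (0.66).

Do the two new bonds change one after the other? N7-O8 reaches half of its change at 54% of the stretch of the path in which the bonds change, and O1-C5 reaches half of its change at 59% of that stretch. As for the sequence, the blind forecast that N7-O8 would change before O1-C5 along the path stays open: the calculation does not settle it. The forecast that the path would run in two stages does not hold: the path runs in one stage.

There remains the height of the climb. The path's own top corresponds to a barrier in electronic energy above the complex of the two partners at B3LYP-D3(BJ)/def2-SVP in the gas phase that comes to 67.7 kcal/mol. A single-point energy on the same geometries yields a barrier in electronic energy above the complex of the two partners at ωB97M-V/def2-TZVP//B3LYP-D3(BJ)/def2-SVP in the gas phase that comes to 65.3 kcal/mol. Regarding the height, the blind forecast of 40.0 kcal/mol for the barrier in electronic energy above the complex of the two partners at B3LYP-D3(BJ)/def2-SVP in the gas phase came out 27.7 kcal/mol too low.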